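`COC(=O)c1ccc([S@:7]([CH2:1][CH:2]=[CH2:5])=[O:3])cc1`

Question: what does exchanging the group on S7 do to the barrier of this shift of an allyl group from sulfur to oxygen?

Answer: In `COC(=O)c1ccc([S@:7]([CH2:1][CH:2]=[CH2:5])=[O:3])cc1>>COC(=O)c1ccc([S:7][O:3][CH2:5][CH:2]=[CH2:1])cc1` S7 carries a 4-(methoxycarbonyl)phenyl group, along with O3 and the allyl chain attached through C1. In `[CH2:5]=[CH:2][CH2:1][S@:7](=[O:3])COC(C)=O` an acetoxymethyl group stands in that place on S7, with O3 and the allyl chain kept. In both members C5-O3 forms and C1-S7 breaks, and the reacting atoms form a ring of five atoms at the transition state. The varied group sits directly on S7, an atom of that ring and one end of the bond that breaks.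

The forecaster reasoned that sulfur would take on sulfenate character during the shift. It reasoned that a group easing this change would lower the barrier. The forecaster expected the ring on S7 to help by conjugation with the sulfur lone pairs, and it thought the para ester would deepen that effect. An aryl sulfoxide was thought to have a weaker sulfur-oxygen bond. The acetoxymethyl group should withdraw inductively and would offer no conjugation to sulfur. That withdrawal should make O3 slightly less nucleophilic. The forecaster concluded that the 4-(methoxycarbonyl)phenyl member would have the lower barrier, and it guessed a figure for the gap.

Barriers are counted from the reactant at its lowest located minimum; unless something else is named they are given in electronic energy, in the gas phase, at ωB97M-V/def2-TZVP//B3LYP-D3(BJ)/def2-SVP. The blind forecast that the 4-(methoxycarbonyl)phenyl member would have the lower barrier holds: the barrier in electronic energy above the reactant at its lowest located minimum at ωB97M-V/def2-TZVP//B3LYP-D3(BJ)/def2-SVP in the gas phase for the 4-(methoxycarbonyl)phenyl member, 23.9 kcal/mol, is lower than that for the acetoxymethyl member, 26.1 kcal/mol. On the size of the difference, the blind forecast of 2.0 kcal/mol for the gap by which the 4-(methoxycarbonyl)phenyl member would lie below the other, both barriers taken in electronic energy above the reactant at its lowest located minimum at ωB97M-V/def2-TZVP//B3LYP-D3(BJ)/def2-SVP in the gas phase, came out 0.2 kcal/mol too small, which counts as a hit. Going from one member to the other, the barrier in electronic energy above the reactant at its lowest located minimum at ωB97M-V/def2-TZVP//B3LYP-D3(BJ)/def2-SVP in the gas phase of the acetoxymethyl member lies 2.2 kcal/mol above that of the 4-(methoxycarbonyl)phenyl member.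

Next come the transition states themselves. By bond order is meant the Wiberg bond order in the IAO basis, by charge the IAO charge, at B3LYP-D3(BJ)/def2-SVP. The group stands on S7. The bond to ask about next is C1-S7, set against C5-O3. C1-S7 is further along than C5-O3 at the transition state of the 4-(methoxycarbonyl)phenyl member, and C1-S7 is further along than C5-O3 at the transition state of the acetoxymethyl member. Along the path, the transition state is central in both members. Across the reacting atoms, the two members are about the same in the mean share of their change in bond order that the two forming and breaking bonds have made, the charge on C5, the charge on C1, the charge on O3 and the synchronicity, all at the transition state. On S7 itself, the charge on S7 at the transition state of the acetoxymethyl member, 0.67 e, is more negative than that at the transition state of the 4-(methoxycarbonyl)phenyl member, 0.71 e.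

Where the step ends, the reaction energy in electronic energy between the separate, relaxed molecules of the two sides at ωB97M-V/def2-TZVP//B3LYP-D3(BJ)/def2-SVP in the gas phase for the 4-(methoxycarbonyl)phenyl member, 0.0 kcal/mol, is higher than that for the acetoxymethyl member, -1.8 kcal/mol. The final comparison uses the level of the geometries: the barrier in electronic energy above the reactant at its lowest located minimum at B3LYP-D3(BJ)/def2-SVP in the gas phase for the 4-(methoxycarbonyl)phenyl member, 10.9 kcal/mol, is lower than that for the acetoxymethyl member, 13.5 kcal/mol. In solution an allylic sulfoxide is as a rule more stable than its sulfenate, so that rearrangement usually runs slightly uphill.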